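`[CoH:5]<-1(<-[C-:1]#[O+])(<-[P:6](c2ccccc2)(c2ccccc2)c2ccccc2)(<-[C-]#[O+])<-[CH:3](CNC(N/C(NCCCCN)=N\[H])=O)=[CH2:4]1`

On both sides of this step the tail with its urea, its guanidine-like unit and its aminobutyl end hangs from C3 through a methylene group, untouched by the chemistry at cobalt. The step, from a cobalt hydride holding a terminal alkene to a cobalt alkyl, is `[CoH:5]<-1(<-[C-:1]#[O+])(<-[P:6](c2ccccc2)(c2ccccc2)c2ccccc2)(<-[C-]#[O+])<-[CH:3](CNC(N/C(NCCCCN)=N\[H])=O)=[CH2:4]1>>[Co:5](<-[P:6](c1ccccc1)(c1ccccc1)c1ccccc1)(<-[C-:1]#[O+])(<-[C-]#[O+])[CH2:4][CH2:3]CNC(=O)N/C(NCCCCN)=N\[H]`. An arrow shows a ligand atom that lends electrons to the metal, and arrows from neighbouring carbons stand for one side-on hold. The ligands on Co5 at the start include triphenylphosphine and two carbon monoxide ligands. Co5 also holds hydride H5 and the alkene C3-C4. At the start P6 stands beside H5 on Co5, and at the end it still stands beside H5. At the start the alkene lies across the line from Co5 to H5, and at the saddle point it is still partly turned. The change drawn is an insertion of an alkene into a cobalt-hydrogen bond that gives the linear alkyl. C3-H5 forms while Co5-H5 and Co5-C3 turn into an agostic contact. The drawn end form has C4 bonded to Co5 and the former H5 bonded to C3. At the end H5 and C3 are held by Co5 in an agostic contact that is not drawn. The source of both geometries and energies is OrbMol v2, a neural network potential; OrbMol v2 aims to copy ωB97M-V/def2-TZVPD, and a small network taught at this level on like steps corrected geometries and energies alike. All three points were calculated as singlets. One arrangement of the ligands was computed, and no other reactive group of the molecule was tried.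

The forecaster was given the structures, the type of step, the method and a remark on the start, but no number. The forecaster read the metal as saturated at the start and reasoned that insertion removed the side-on hold and left an electron-poor alkyl with one open site, a loss it judged repaid by the new C3-H5 bond, a firm Co5-C4 bond and probably a weak contact from a carbon-hydrogen bond on the chain. It expected the tail to lie away from the reacting centre and to do little to the bond changes, though folding might add some dispersion at both ends. It reasoned that hydrogen migrated easily, its spherical orbital bonding to both partners at once, and judged that much of the barrier went into turning the alkene into line with Co5-H5, at a cost in back-donation from the metal. It saw the phosphine beside H5 as a strong donor that enriched the hydride and as a bulky group that crowded the turning alkene, and it added a modest penalty for placing the substituted carbon C3 next to the migrating hydrogen. It judged that the unsaturation of the product offset most of the bond gain, and it expected a mildly downhill step. For the saddle point it expected a fairly early to central position, with hydrogen still firmly on cobalt.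

Barriers are counted from the first minimum, in gas-phase electronic energy. The step takes a climb of 10.1 kcal/mol to the saddle point. One initial conformer lies behind the barrier. Zero-point energy is not part of the electronic energies, while a hydrogen moves in this step. Counted from the start, the final form is 2.2 kcal/mol higher. That form then needs 7.9 kcal/mol for the reverse step. Now the forecast meets these energies. On the barrier the forecaster named 11.0 kcal/mol, which is 0.9 kcal/mol too high. The forecast of -4.0 kcal/mol for end minus start came out 6.2 kcal/mol too low.

Around the moving hydrogen the lengths run as follows. At the top of the barrier C3-H5 is 1.68 Å, in the final form 1.18 Å. Co5-H5 passes from 1.47 Å through 1.48 Å at the top of the barrier to 1.69 Å. On C3-H5 at the saddle the forecaster offered 1.70 Å, which is 0.02 Å too long, and on Co5-H5 at the transition state the forecaster named 1.54 Å, which is 0.06 Å too long. The remaining atoms of the reacting centre come next. Co5-C3 runs from 2.06 Å in the starting form to 2.10 Å at the top of the barrier and to 2.18 Å in the final form. At the top of the barrier C3-C4 comes to 1.41 Å; it is 1.40 Å in the starting form and 1.49 Å in the final form. At the top of the barrier Co5-C4 is 2.04 Å, in the final form 1.95 Å. In the starting form Co5-C1 is 1.81 Å, at the top of the barrier 1.77 Å, in the final form 1.75 Å. The angle Co5-H5-C3 is 83° at the top of the barrier. The drawing fixed which carbon ends on cobalt, and the calculation did not choose it.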